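Which groups sit on the atoms that react in `CC(C)/[CH:8]=[CH:5]/COC/[CH:3]=[CH:7]/[CH:4]=[CH2:9]>>CC(C)[C@@H:8]1[CH2:9][CH:4]=[CH:7][C@H:3]2COC[C@H:5]21`? C8 carries an isopropyl group and is doubly bonded to C5. C5 carries a methylene group, and that methylene is joined through the ether oxygen to a second methylene, which stands on C3. C3 is doubly bonded to C7, C7 is singly bonded to C4, and C4 is doubly bonded to C9, a methylene end. C3, C7, C4, C5 and C8 each bear one hydrogen, and C9 bears two.

What does this chain hold? It holds two unsaturated units in one molecule. C3, C7, C4 and C9 make up a diene, tied to the tether at C3 and bearing no substituent at C9. C8 and C5 make up the alkene. Along the tether, three atoms lie between C3 and C5: a methylene, the oxygen and a methylene.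

Which bonds must form? Reading across the arrow, two bonds form. C9-C8 forms between the methylene end of the diene and the carbon with the isopropyl group, and C3-C5 forms between the two carbons that carry the tether.

What do the drawn rings look like? The product holds a six-membered carbocycle of C8, C9, C4, C7, C3 and C5, with a double bond between C4 and C7. The tether closes a five-membered ring of C3, C5, two methylene groups and the oxygen, and the two rings share the bond between C3 and C5. The isopropyl group stands on C8, next to the ring-fusion carbon C5. C8, C3 and C5 are drawn as stereocentres.

How high is the pass from the open chain to this pair of fused rings?

No structure was relaxed in a solvent: each number there rests on single points at the gas-phase geometries and is set against the gas phase; energies are electronic, at B3LYP-D3(BJ)/def2-SVP, the barrier counted from the minimum at the reactant end of the path; 0.5 kcal/mol or less counts as about the same.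

The calculation gives this step a barrier of 20.7 kcal/mol in the gas phase.

With the conductor-like model, acetonitrile leaves the barrier unchanged to the tenth of a kcal/mol; toluene leaves it unchanged to the tenth of a kcal/mol: both count as about the same as in the gas phase.

With SMD, acetonitrile raises the barrier by 0.4 kcal/mol; toluene raises it by 0.3 kcal/mol: both count as about the same as in the gas phase.

Which of the two continuum models is used, the conductor-like one or SMD, moves the barrier by no more than 0.5 kcal/mol for either solvent.

Charges are IAO charges.

The labelled atoms are, as drawn, the four diene carbons C9, C4, C7 and C3 and the two alkene carbons C8 and C5; at them C9-C8 and C3-C5 form, C4-C7 rises to a double bond, and C9-C4, C7-C3 and C8-C5 each drop to a single bond.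

The labelled atoms bear about as much charge, whatever its sign, at the transition state as at the reactant end of the path.

In every 100 steps computed alike whose labelled atoms bear about as much charge, signs aside, at the transition state, acetonitrile in the conductor-like model lowers the barrier in 48, raises it in 17 and leaves it about the same in 35: this step belongs to the 35 with about the same barrier; in SMD acetonitrile leaves this step's barrier about the same.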